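A forecaster handed this drawing would look at the boron first. The drawing is `COC[C:9]1=[CH:5][CH:3]=[CH:8][C@@H:7]1[B:2](C)C>>COC[C@@:9]1([B:2](C)C)[CH:5]=[CH:3][CH:8]=[CH:7]1`. On the left the dimethylboryl group sits on C7, the one saturated carbon of a five-membered ring, and the neighbouring ring carbon C9 carries the methoxymethyl group. On the right the boron sits on C9, which now holds both groups, and the ring has its two double bonds in new places. So B2-C9 forms and B2-C7 breaks, C9-C5 and C3-C8 drop to single bonds, and C7-C8 and C5-C3 rise to double bonds. The step drawn here, read from left to right, is a [1,5]-sigmatropic shift of a boryl group around a cyclopentadiene ring.

The forecaster reasoned that a boron with three neighbours and an empty p orbital should be an excellent group to send around a ring. It pictured the boron bridging C7 and C9 evenly at the transition state. The forecaster concluded that the shift should come easily, with a low barrier. The forecaster judged that boron on the carbon bearing the methoxymethyl group would cost something, and that the product should lie somewhat above the reactant. That should tilt the transfer slightly toward the product side, yet the forecaster thought the transfer itself would stay close to symmetric. The forecaster concluded that the transition state would be central. Both boron-carbon bonds should be stretched there, past a normal single bond. The forecaster expected B2-C9 to be shorter than B2-C7 by a small margin.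

Now the calculated path. The saddle point between the two ends comes with a single imaginary frequency of 231i cm-1. Of the stretching of the two forming and breaking bonds in the imaginary mode, B2-C7 makes up 54%. Back at the start, the boron is attached with B2-C7 at 1.61 Å at the reactant end of the path. Next comes B2-C7 at 1.80 Å at the transition state, and the forecast of 2.00 Å for B2-C7 came out 0.20 Å too long. At the receiving carbon, the same structure has B2-C9 at 1.79 Å, and the forecast of 1.96 Å for B2-C9 came out 0.17 Å too long. B2-C9 at the transition state, 1.79 Å, and B2-C7, 1.80 Å, are about the same. The boron finally settles with B2-C9 at 1.63 Å at the product end of the path.

How high is the climb to that saddle point? The setting, unless another is named: electronic energy, ωB97M-V/def2-TZVP//B3LYP-D3(BJ)/def2-SVP, the gas phase, with a barrier measured from the minimum at the reactant end of the path. The shift has a barrier that comes to 6.0 kcal/mol above the minimum at the reactant end of the path, in electronic energy at ωB97M-V/def2-TZVP//B3LYP-D3(BJ)/def2-SVP in the gas phase. The blind forecast of 13.0 kcal/mol for the barrier in electronic energy above the minimum at the reactant end of the path at ωB97M-V/def2-TZVP//B3LYP-D3(BJ)/def2-SVP in the gas phase came out 7.0 kcal/mol too high.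

Now for the electrons. Charges are IAO charges and bond orders are Wiberg bond orders in the IAO basis, at B3LYP-D3(BJ)/def2-SVP. On the ring, the calculation shows a C7-C8 bond order of 1.32 at the transition state and a C5-C3 bond order of 1.48. Next on the ring come a C9-C5 bond order of 1.24 and a C3-C8 bond order of 1.41. The migrating boron shows 0.35 e on B2 at the reactant end of the path, and then 0.28 e on B2 at the transition state. The carbon it leaves goes from -0.24 e on C7 at the reactant end of the path to -0.19 e on C7 at the transition state. The carbon it reaches goes from -0.01 e on C9 at the reactant end of the path to -0.07 e on C9 at the transition state.

How far have the two boron bonds come at the saddle point? The pair shows a B2-C9 bond order of 0.54 and a B2-C7 bond order of 0.51. Set against the two ends of the path, B2-C9 stands at 62% of its change in bond order, and B2-C7 stands at 52% of its change in bond order. The two forming and breaking bonds have made 57% of their change in bond order on average. The two bonds also show a synchronicity of 0.91 at the transition state. The blind forecast that the transition state would be central holds: this is a central transition state.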